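Question: how does the four-membered ring of `[H]/N=C1/[CH-:9][C@H:7](N)[N+:2]1=C` open to the chain `[H]/N=C(/[CH:9]=[CH:7]/N)[N:2]=C`, and where on the path does its transition state lie?

Begin at the reactant end, with every bond still as drawn. The ring has four atoms. N2 carries a formal positive charge and an exocyclic methylene group. Next to it in one direction stands the ring carbon that bears the exocyclic imine group. Then comes C9, a carbon with one hydrogen and a formal negative charge. C7 closes the ring back to N2 and bears an amino group and one hydrogen. The molecule as a whole has no net charge, since the two formal charges cancel.

In the product the ring is gone. C7-N2 breaks. C9-C7 rises to a double bond. N2 stays joined to the imine carbon and keeps its methylene group, and neither formal charge remains in the drawing. The reacting atoms at the transition state are the four atoms of the ring itself.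

Three things are open. How high is the barrier to this opening? Where on the path does the top lie? How long is C7-N2 there, and how long is it at the product end?

Two conventions are needed for the answers. On the energies, barriers are counted from the minimum at the reactant end of the path; unless something else is named they are given in electronic energy, in the gas phase, at B3LYP-D3(BJ)/def2-SVP. On the bonds, the bond orders are of Wiberg's kind, in the IAO basis.

Now follow the path from the ring toward the chain, and keep the eye on the link between C7 and N2. The calculation finds that the path runs in one stage. As for the place of the top, the transition state comes at 24% of the stretch of the path in which the bonds change. For the height of that top the calculation gives a barrier of 2.0 kcal/mol in electronic energy above the minimum at the reactant end of the path at B3LYP-D3(BJ)/def2-SVP in the gas phase. The second treatment, on the same geometries, gives a barrier of 2.7 kcal/mol in electronic energy above the minimum at the reactant end of the path at ωB97M-V/def2-TZVP//B3LYP-D3(BJ)/def2-SVP in the gas phase.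

What does the ring look like right beside the top? The calculation finds that 25% into the stretch of the path in which the bonds change, the electronic energy at B3LYP-D3(BJ)/def2-SVP in the gas phase stands at 2.0 kcal/mol above the minimum at the reactant end of the path; C7-N2 is 1.79 Å long (bond order 0.56). On the position of this saddle point, judged by how far the bond changes have come, the transition state is early.

How much further along does the breaking bond pass its midpoint? According to the calculation, C7-N2 reaches half of its change at 38% of the stretch of the path in which the bonds change.

What remains is the product end of the stretch. The things to look at there are the distance between C7 and N2, the bond order still left between them, and the energy of the opened chain against the starting ring. The calculation finds that 98% into the stretch of the path in which the bonds change, the electronic energy at B3LYP-D3(BJ)/def2-SVP in the gas phase stands at -23.0 kcal/mol above the minimum at the reactant end of the path; C7-N2 is 2.39 Å long (bond order 0.05).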